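A: Take `CC[C:9]#[N+:7][C-:3](C)[CH:4]=[C:2](C)[CH3:1]`. C9 carries an ethyl group and is bonded to N7, which bears the formal positive charge. C3, with the formal negative charge, carries a methyl group and C4. At the end of the vinyl group, C2 carries two methyl groups; C1 is one of them and carries H1.

B: And the reaction as drawn?

A: Here it is: `CC[C:9]#[N+:7][C-:3](C)[CH:4]=[C:2](C)[CH3:1]>>CC/[CH:9]=[N:7]/[C:3](C)=[CH:4]\[C:2](C)=[CH2:1]`

A: As drawn, from left to right, this step is a [1,6] shift of hydrogen from a methyl group, cis to the dipole on the far carbon of the vinyl group, to the nitrile carbon of a C-vinyl nitrile ylide, giving a 2-azatriene.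

B: Which bonds change in the drawing?

A: H1-C9 forms and H1-C1 breaks. C1-C2 rises to a double bond, C4-C3 rises to a double bond, C2-C4 drops to a single bond, and N7-C9 drops from a triple to a double bond.

B: How high is the saddle point on the way there, and does one number describe it?

A: Energies are given in electronic energy at ωB97M-V/def2-TZVP//B3LYP-D3(BJ)/def2-SVP in the gas phase and a barrier is counted from the reactant at its lowest located minimum, unless something else is named. The calculation finds a 14.1 kcal/mol barrier in electronic energy above the reactant at its lowest located minimum at ωB97M-V/def2-TZVP//B3LYP-D3(BJ)/def2-SVP in the gas phase.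

B: Where does the saddle point stand once zero-point energy is included?

A: The step then has an 11.3 kcal/mol barrier in electronic energy with zero-point energy above the reactant at its lowest located minimum at ωB97M-V/def2-TZVP//B3LYP-D3(BJ)/def2-SVP in the gas phase.

B: And in enthalpy?

A: The enthalpy of activation is the enthalpy difference between the saddle point and the reactant, with zero-point and thermal terms included. The computed value is a 10.7 kcal/mol barrier in enthalpy above the reactant at its lowest located minimum at ωB97M-V/def2-TZVP//B3LYP-D3(BJ)/def2-SVP in the gas phase.

B: What is the shift taken on its own?

A: At B3LYP-D3(BJ)/def2-SVP in the gas phase, enthalpy in place of electronic energy lowers the barrier, counted from the reactant at its lowest located minimum, by 3.4 kcal/mol.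

B: Now free energy, please.

A: The harmonic treatment gives a 12.3 kcal/mol barrier in free energy (harmonic, 1 atm) above the reactant at its lowest located minimum at ωB97M-V/def2-TZVP//B3LYP-D3(BJ)/def2-SVP in the gas phase.

B: What about the low modes?

A: The treatment after Grimme gives a 12.0 kcal/mol barrier in free energy (low modes after Grimme, 1 atm) above the reactant at its lowest located minimum at ωB97M-V/def2-TZVP//B3LYP-D3(BJ)/def2-SVP in the gas phase.

B: And the other standard state?

A: The harmonic treatment there gives a 12.3 kcal/mol barrier in free energy (harmonic, 1 M) above the reactant at its lowest located minimum at ωB97M-V/def2-TZVP//B3LYP-D3(BJ)/def2-SVP in the gas phase. With the low modes after Grimme, the step shows a 12.0 kcal/mol barrier in free energy (low modes after Grimme, 1 M) above the reactant at its lowest located minimum at ωB97M-V/def2-TZVP//B3LYP-D3(BJ)/def2-SVP in the gas phase.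

B: Where does the step lead?

A: The geometry level shows a reaction energy of -18.9 kcal/mol in electronic energy between the minima at the two ends of the path at B3LYP-D3(BJ)/def2-SVP in the gas phase. The step has a reaction energy of -24.8 kcal/mol in electronic energy between the minima at the two ends of the path at ωB97M-V/def2-TZVP//B3LYP-D3(BJ)/def2-SVP in the gas phase.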